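Question: how does the ring of `Cc1nc(N)c(O)o1` open to `C[C-]=[N+]=C(N)C(=O)O`, where on the path does the transition state lie, and how high is the barrier?

Read the structures as drawn, with the labels of `C[c:3]1[n:2][c:8](N)[c:1](O)[o:7]1>>C[C-:3]=[N+:2]=[C:8](N)[C:1](O)=[O:7]`. The reactant is a ring of five atoms: C3, N2, C8, C1 and O7. C3 bears a methyl group and is joined to both N2 and O7. C8 bears an amino group. C1 bears a hydroxyl group and is joined to O7. In the product the ring is gone. C3-O7 breaks, and this is the only bond that is lost. C1-O7 rises to a double bond, so that C1 with its hydroxyl group becomes a carboxylic acid group. C1-C8 drops to a single bond, and N2-C8 rises to a double bond. In the open chain N2 carries a formal positive charge between C3 and C8, and C3 carries a formal negative charge next to its methyl group.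

What would one say from these drawings alone? The forecaster reasoned that opening the ring would give up all the stabilization of the cyclic system. It reasoned that the separated charges of the product would find no support from any surroundings, and that the methyl group would do nothing to help the negative charge on its carbon. The forecaster therefore expected a costly cleavage with a barrier to suit. The forecaster argued that the saddle point of such a cleavage should look like the open product, with the ring bond to oxygen largely gone there. The forecaster reasoned that the electrons would reorganize as that one bond stretches, so that the path should be one smooth rise and fall.

Now follow the path from the ring toward the open chain, watching the bond that is to be lost. Two conventions are needed: energies are given in electronic energy at B3LYP-D3(BJ)/def2-SVP in the gas phase, unless something else is named, and a barrier is counted from the minimum at the reactant end of the path, and the bond orders are of Wiberg's kind, in the IAO basis. Look at the ring bond to oxygen in the middle of the stretch: 49% into the stretch of the path in which the bonds change, the electronic energy at B3LYP-D3(BJ)/def2-SVP in the gas phase stands at 9.9 kcal/mol above the minimum at the reactant end of the path; C3-O7 is 1.47 Å long (bond order 0.95). Where is the saddle point? In the calculation, the transition state lies at 82% of the stretch of the path in which the bonds change. Next, look at the same two atoms at the end of the stretch, beyond the saddle point: 100% into the stretch of the path in which the bonds change, the electronic energy at B3LYP-D3(BJ)/def2-SVP in the gas phase stands at 30.4 kcal/mol above the minimum at the reactant end of the path; C3-O7 is 2.55 Å long (bond order 0.10).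

On the position of the saddle point: the blind forecast that the transition state would be late holds: judged by how far the bond changes have come, the transition state is late. On the form of the path: the forecast that the path would run in one stage does not hold: the path runs in two stages through a single transition state, with no minimum between them.

How high is the climb? The calculation gives a 32.2 kcal/mol barrier in electronic energy above the minimum at the reactant end of the path at B3LYP-D3(BJ)/def2-SVP in the gas phase. On the same geometries the second method gives a 37.7 kcal/mol barrier in electronic energy above the minimum at the reactant end of the path at ωB97M-V/def2-TZVP//B3LYP-D3(BJ)/def2-SVP in the gas phase. On the height: the blind forecast of 55.0 kcal/mol for the barrier in electronic energy above the minimum at the reactant end of the path at B3LYP-D3(BJ)/def2-SVP in the gas phase came out 22.8 kcal/mol too high.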